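The structures come first: `C[CH:6]([CH3:4])[S@@:8](C)=[N:5]C(=O)c1ccccc1>>C[CH:6]=[CH2:4].C[S:8][NH:5]C(=O)c1ccccc1`. The forecaster thought at once of N5 as an internal base that should take H4 from C4 as C6 leaves S8. The step drawn here, read from left to right, is a syn elimination of a sulfilimine over five centres, the nitrogen taking the beta hydrogen, giving an alkene and a sulfenamide. The drawing shows S8 bonded to a methyl group and to C6, and double-bonded to N5, which bears the benzoyl group. C6 carries a methyl group and the methyl carbon C4, and H4 stands on C4. H4-C4 and C6-S8 break, H4-N5 forms, C4-C6 rises to a double bond, and N5-S8 drops to a single bond.

The forecaster reasoned that no charged intermediates should appear. It argued that the barrier should depend mainly on the cost of the cyclic arrangement, on the partial loss of sulfur-nitrogen double-bond character and on the stretching of C6-S8. The forecaster reasoned that the benzoyl group would pull electron density away and would make N5 a weaker base, which should raise the barrier somewhat. It reasoned that N5 would still be more basic than an oxygen on sulfur. The hydrogen on C4, a primary one, should offer no special activation, while the secondary carbon C6 should help by stabilizing partial positive character as C6-S8 lengthens. A figure for the barrier was expected from these points together. The forecaster reasoned that C6-S8 should be stretched but still unbroken at the saddle point, since bonds to sulfur would be long and soft. H4 should stand between C4 and N5, in transit from one to the other. The forecaster concluded that breaking and forming should both be partly advanced and that neither should dominate, which would put the transition state in the centre of the path.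

For the energies, unless the sentence names something else, read every energy as electronic energy at ωB97M-V/def2-TZVP on geometries from B3LYP-D3(BJ)/def2-SVP in the gas phase and every barrier as measured from the minimum at the reactant end of the path. The calculation gives a barrier that comes to 34.5 kcal/mol in electronic energy above the minimum at the reactant end of the path at ωB97M-V/def2-TZVP//B3LYP-D3(BJ)/def2-SVP in the gas phase. The blind forecast of 27.0 kcal/mol for the barrier in electronic energy above the minimum at the reactant end of the path at ωB97M-V/def2-TZVP//B3LYP-D3(BJ)/def2-SVP in the gas phase came out 7.5 kcal/mol too low. The same path has a reaction energy that comes to -1.2 kcal/mol in electronic energy between the minima at the two ends of the path at ωB97M-V/def2-TZVP//B3LYP-D3(BJ)/def2-SVP in the gas phase.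

Now the geometry, beginning with the bond to sulfur. The optimised structures have C6-S8 at 1.89 Å at the reactant end of the path and C6-S8 at 2.48 Å at the transition state. The forecast of 2.30 Å for C6-S8 came out 0.18 Å too short. On the carbon side of the moving hydrogen, the path goes from H4-C4 at 1.10 Å at the reactant end of the path to H4-C4 at 1.30 Å at the transition state. On the nitrogen side, the saddle point has H4-N5 at 1.40 Å. The forecast of 1.35 Å for H4-N5 came out 0.05 Å too short, which counts as a hit. The path ends with H4-N5 at 1.02 Å at the product end of the path. The saddle point also has an angle H4-C4-C6-S8 of -4° at the transition state.

What do the electrons do meanwhile? Here, by bond order is meant the Wiberg bond order in the IAO basis, by charge the IAO charge, at B3LYP-D3(BJ)/def2-SVP. Sulfur goes from 0.84 e on S8 at the reactant end of the path to 0.48 e on S8 at the transition state. The carbon that loses the hydrogen goes from -0.38 e on C4 at the reactant end of the path to -0.42 e on C4 at the transition state. The saddle point has H4-N5 with a bond order of 0.38 and C4-C6 with a bond order of 1.36. The bond order of H4-C4 at the transition state, 0.52, is larger than that of C6-S8, 0.37.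

How far has each bond come? H4-N5 has covered 43% of the way to its product bond order at the transition state, and H4-C4 has covered 46% of the way to its product bond order. At the transition state, H4-C4 and H4-N5 are about equally far along, and along the path H4-C4 and H4-N5 change together. C6-S8 has covered 56% of the way to its product bond order at the transition state. On average the three forming and breaking bonds stand at 48% of their change in bond order, and the calculation gives a synchronicity of 0.92 at the transition state. The path has a single stage. The blind forecast that the transition state would be central holds: the transition state is central.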